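`C[Si](C)(C)[N:7]=[N+:8]=[N-:3].CS[C:2]#[CH:5]`

Two bonds have to be made: N7-C2 forms and N3-C5 forms. No bond of the drawn structures breaks outright. The partners are the azide `C[Si](C)(C)[N:7]=[N+:8]=[N-:3]` and the alkyne `CS[C:2]#[CH:5]`, and the product is `CS[c:2]1[n:7]([Si](C)(C)C)[n:8][n:3][cH:5]1`. In the azide, N7 carries the trimethylsilyl group, N8 is the central nitrogen with the formal positive charge, and N3 is the terminal nitrogen with the formal negative charge. In the alkyne, C2 carries the methylthio group and C5 carries the hydrogen atom. Each end of the azide therefore meets one carbon of the triple bond. N7, N8, N3, C5 and C2 are joined in a closed chain in the product, so the drawn product holds a ring of five atoms, with the silyl group on N7 next to the sulfur-bearing C2. The reacting atoms also form a ring of five atoms at the transition state.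

The drawn structures leave several things open. How long are the two new bonds at the low end of the stretch in which the bonds change, and what does the energy amount to there? Where on that stretch does the transition state lie? Do the two new bonds change in one stage or in two? How high is the barrier?

Two conventions are needed to follow the path. For the bonds, bond orders are Wiberg bond orders in the IAO basis and charges are IAO charges. For the energies, unless something else is named, an energy here is an electronic energy at B3LYP-D3(BJ)/def2-SVP in the gas phase, and a barrier is counted from the complex of the two partners.

The thing to look at near the reactant end is the pair of gaps between the azide termini and the alkyne carbons. The calculation finds that at 2% of the stretch of the path in which the bonds change the electronic energy at B3LYP-D3(BJ)/def2-SVP in the gas phase is 12.9 kcal/mol above the complex of the two partners, with N7-C2 at 2.46 Å (bond order 0.07), N3-C5 at 2.46 Å (0.08).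

The next matter is the position of the saddle point. On the computed path, the transition state lies at 33% of the stretch of the path in which the bonds change. In terms of the bonds, judged by how far the bond changes have come, the transition state is early. For the two new bonds there, at the transition state, N3-C5 and N7-C2 are about equally far along.

Beyond the saddle point the same two contacts remain the quantities to watch, now at the middle of the stretch. In the optimised path, at 50% of the stretch of the path in which the bonds change the electronic energy at B3LYP-D3(BJ)/def2-SVP in the gas phase is 15.7 kcal/mol above the complex of the two partners, with N7-C2 at 2.04 Å (bond order 0.51), N3-C5 at 1.89 Å (0.62). Each new bond has its own midpoint of change. N7-C2 is half changed at 58% of the stretch of the path in which the bonds change. N3-C5 is half changed at 53% of that stretch. As for the form of the whole passage, along the path the bonds change in one stage.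

What remains is the height of the climb. The path's own top corresponds to a 20.7 kcal/mol barrier in electronic energy above the complex of the two partners at B3LYP-D3(BJ)/def2-SVP in the gas phase. A single-point energy on the same geometries yields a 25.2 kcal/mol barrier in electronic energy above the complex of the two partners at ωB97M-V/def2-TZVP//B3LYP-D3(BJ)/def2-SVP in the gas phase.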